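What bonds change in `CO[C:9]#[CH:8].N#CCO[BH:4]OCC#N>>CO[C:9](=[CH2:8])[B:4](OCC#N)OCC#N`, and what barrier does the calculation give for that change?

Two bonds have to be made, C9-B4 and C8-H4, and one has to be broken, B4-H4. As drawn, from left to right, this step is a hydroboration of an alkyne by a free monomeric borane, boron and hydrogen adding to one side over four centres. Take the alkyne `[CH:8]#[C:9]OC` on the left. Its two triple-bonded carbons are C9 and C8. C9 carries a methoxy group, attached through oxygen, and C8 carries one hydrogen of its own. The borane `N#CCO[BH:4]OCC#N` stands beside it. Its boron, B4, holds three atoms: the hydrogen H4 and two oxygen atoms. Each of those oxygen atoms leads to a methylene group, and each methylene group ends in a cyano group. In the product `[CH2:8]=[C:9](OC)[B:4](OCC#N)OCC#N`, C9-C8 is a double bond. C9 now bears B4 beside its methoxy group, C8 is a methylene end with the former H4 as its second hydrogen, and B4 bears C9 where it once bore H4.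

On geometries from B3LYP-D3(BJ)/def2-SVP throughout: electronic energies in the gas phase, with barriers from the separated molecules. 29.3 kcal/mol at B3LYP/def2-SVP, 22.0 kcal/mol at B3LYP-D3(BJ)/def2-SVP: this step's barrier moves by -7.3 kcal/mol between the two. In its class, 67 steps computed alike, the same change comes to -6.1 kcal/mol in the median and to between -8.1 kcal/mol and -5.0 kcal/mol in eight of ten: this step lies inside that span. Take the barrier at B3LYP/def2-SVP of a next step computed alike and add the median of its class; the barrier at B3LYP-D3(BJ)/def2-SVP should lie within 2.0 kcal/mol of that: of the steps counted, eight of ten or more bear that out. With nothing added this step's barriers at B3LYP/def2-SVP and at B3LYP-D3(BJ)/def2-SVP lie 7.3 kcal/mol apart; once the median is added the distance is 1.2 kcal/mol (the sum: 23.2 kcal/mol): within the allowance. None of the 67 steps counted is this step.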